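Around the reacting atoms of `C[C:6](=[S:7])[O:9][c:3]1ccc(-c2ccoc2)cc1>>C[C:6]([S:7][c:3]1ccc(-c2ccoc2)cc1)=[O:9]`, the drawing shows an aryl carbon, C3, in a benzene ring that bears a furan ring at the position opposite. C3 is bonded to O9, O9 is bonded to C6, and C6 carries a methyl group and a double bond to S7. As drawn, from left to right, this step is a 1,3 shift of an aryl group from oxygen to sulfur in O-aryl thiono compounds. Two drawn changes meet at C3: C3-S7 forms and C3-O9 breaks. On the other side of the oxygen and the sulfur, O9-C6 rises to a double bond and C6-S7 drops to a single bond. C6 is bonded to both O9 and S7 on each side of the arrow, and the methyl group and the furan ring stay untouched.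

What the drawing leaves open concerns the saddle point between these structures. How long are the two bonds at C3 there, and how far has each travelled? Does charge gather on O9 or on S7? How high is the barrier, and where does the step end?

The optimised saddle point, which has a single imaginary frequency of 578i cm-1, shows 2.29 Å for C3-S7 and 1.87 Å for C3-O9 at the transition state. The scale for these distances comes from C3-O9 measuring 1.39 Å at the reactant end of the path and C3-S7 measuring 1.78 Å at the product end of the path. What does the motion across the saddle point consist of? In the imaginary mode, C3-O9 makes up 73% of the stretching of the two forming and breaking bonds in the imaginary mode, and C3-S7 makes up 27% of the stretching of the two forming and breaking bonds in the imaginary mode.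

Distances alone leave the progress of each bond open. The bond orders are of Wiberg's kind, in the IAO basis and the charges are IAO charges, at B3LYP-D3(BJ)/def2-SVP. The saddle point carries a bond order of 0.54 for C3-S7 at the transition state and a bond order of 0.43 for C3-O9. Measured against the change each bond has to make, C3-S7 stands at 52% of its change in bond order, and C3-O9 stands at 55% of its change in bond order. C3-O9 and C3-S7 are about equally far along at the transition state. The calculation also places a synchronicity of 0.98 at the transition state, and the saddle point is central. Over the whole path, along the path the bonds change in one stage. The two bonds at C6 stand at a bond order of 1.49 for O9-C6 at the transition state and a bond order of 1.37 for C6-S7.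

For the two atoms that exchange C3, the charges begin with O9 with a charge of -0.28 e at the reactant end of the path and S7 with a charge of -0.14 e. The saddle point has O9 with a charge of -0.35 e at the transition state and S7 with a charge of -0.04 e.

The energies remain. Here the level is ωB97M-V/def2-TZVP//B3LYP-D3(BJ)/def2-SVP in the gas phase, energies are told in free energy (harmonic, 1 M) and a barrier is measured from the reactant at its lowest located minimum, save where something else is named. How much does the height depend on the method chosen? With the saddle point and the minima on both sides kept as optimised at B3LYP-D3(BJ)/def2-SVP, the barrier in free energy (harmonic, 1 M) above the reactant at its lowest located minimum in the gas phase comes to 40.5 kcal/mol at B3LYP-D3(BJ)/def2-SVP, 40.5 kcal/mol at B3LYP/6-31G(d), 39.5 kcal/mol at PBE0-D3(BJ)/def2-TZVP, 44.9 kcal/mol at ωB97X-D/def2-SVP and 42.7 kcal/mol at ωB97M-V/def2-TZVP. A change of medium can be put to a similar test. At B3LYP-D3(BJ)/def2-SVP, in electronic energy, the SMD (solvation model based on density) continuum model of acetonitrile in place of the gas phase moves the barrier, counted from the reactant at its lowest located minimum, by 0.1 kcal/mol: the two values count as about the same. The step ends with a reaction energy of -12.8 kcal/mol at ωB97M-V/def2-TZVP//B3LYP-D3(BJ)/def2-SVP in the gas phase, in free energy (harmonic, 1 M), between the reactant and the product, each at its lowest located minimum.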